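In the dipole `C/[N+:10]([CH2-:2])=[CH:8]/[C:9](C)=[O:4]`, C8 carries an acetyl group, with C9 as its carbonyl carbon and O4 as its oxygen. C2 at the other end is a bare methylene, and N10 between them bears a methyl group. In the alkene `C/[CH:1]=[CH:3]\[N+](=O)[O-]`, C1 carries a methyl group and C3 carries a nitro group. The fork lies in which end of the dipole meets which end of the alkene. Paths 3 and 4 form C8-C3 and C2-C1, as drawn for path 4: `C/[N+:10]([CH2-:2])=[CH:8]/[C:9](C)=[O:4].C/[CH:1]=[CH:3]\[N+](=O)[O-]>>C[N:10]1[CH2:2][C@@H:1](C)[C@@H:3]([N+](=O)[O-])[C@H:8]1[C:9](C)=[O:4]`. Paths 1 and 2 form C8-C1 and C2-C3, as drawn for path 2: `C/[N+:10]([CH2-:2])=[CH:8]/[C:9](C)=[O:4].C/[CH:1]=[CH:3]\[N+](=O)[O-]>>C[N:10]1[CH2:2][C@@H:3]([N+](=O)[O-])[C@@H:1](C)[C@H:8]1[C:9](C)=[O:4]`. On every path C1-C3 and C8-N10 drop to single bonds. Each product as drawn holds a ring of five atoms. Within each pair of paths the bonds are the same and the name differs: path 3 and path 1 are endo, while path 4 and path 2 are exo. Endo means here that the nitro group points to the side of the dipole's middle atom, and exo that it points away from it. In all four transition states the carbonyl of the acetyl group is s-cis to the reacting C8-N10 double bond.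

The forecaster reasoned that the acetyl group would drain charge from C8 into the carbonyl. It reasoned that the bare methylene C2 would then be the nucleophilic end of the dipole. The forecaster argued that the nitro group on C3 would leave C1 as the carbon that most wants a nucleophile. The pairing of C2 with C1 and C8 with C3 was thus expected to be the electronically matched one, and paths 1 and 2 were expected to cost more. The forecaster judged that the endo approach would beat the exo approach within each pairing. It reasoned that the nitro oxygens would sit close to the positive nitrogen in the middle of the dipole. The forecaster expected that the barriers would rise in the order path 3, path 4, path 1, path 2.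

Unless something else is named, an energy here is an electronic energy at ωB97M-V/def2-TZVP on geometries from B3LYP-D3(BJ)/def2-SVP in the gas phase and a barrier is counted from the separated molecules. On the four computed barriers, the blind forecast that the barriers would rise in the order path 3, path 4, path 1 and path 2 does not hold: in rising order of the barrier in electronic energy above the separated molecules at ωB97M-V/def2-TZVP//B3LYP-D3(BJ)/def2-SVP in the gas phase: path 1, -1.5 kcal/mol, and path 3, -1.4 kcal/mol, about the same; path 4, 1.2 kcal/mol, and path 2, 2.1 kcal/mol, about the same.

Next come the transition states themselves. Charges are IAO charges and bond orders are Wiberg bond orders in the IAO basis, at B3LYP-D3(BJ)/def2-SVP. The transition state is early in all four paths. Take path 4, with its exo shape: C2-C1 stands at 37% of its change in bond order at the transition state of path 4, and C8-C3 stands at 16% of its change in bond order. At the transition state of path 4, C2-C1 is further along than C8-C3. Path 2 makes the other pair of bonds, also in an exo shape: C8-C1 stands at 32% of its change in bond order at the transition state of path 2, and C2-C3 stands at 34% of its change in bond order. C2-C3 and C8-C1 are about equally far along at the transition state of path 2. The endo path 3 forms the same two bonds as path 4: C2-C1 stands at 36% of its change in bond order at the transition state of path 3, and C8-C3 stands at 14% of its change in bond order. At the transition state of path 3, C2-C1 is further along than C8-C3. The endo path 1 forms the same two bonds as path 2: C8-C1 stands at 37% of its change in bond order at the transition state of path 1, and C2-C3 stands at 25% of its change in bond order.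

For the two endo paths, the barrier in electronic energy above the separated molecules at ωB97M-V/def2-TZVP//B3LYP-D3(BJ)/def2-SVP in the gas phase of path 3 and that of path 1 lie 0.1 kcal/mol apart, which counts as about the same. Path 1 and path 3 lie too close to name a winner. Set against path 1, the barrier in electronic energy above the separated molecules at ωB97M-V/def2-TZVP//B3LYP-D3(BJ)/def2-SVP in the gas phase of path 4 lies 2.7 kcal/mol above that of path 1, and the barrier in electronic energy above the separated molecules at ωB97M-V/def2-TZVP//B3LYP-D3(BJ)/def2-SVP in the gas phase of path 2 lies 3.6 kcal/mol above that of path 1. The level of the geometries gives its own set of barriers. Path 4 has a barrier of -5.4 kcal/mol in electronic energy above the separated molecules at B3LYP-D3(BJ)/def2-SVP in the gas phase on path 4, and path 2 has a barrier of -2.6 kcal/mol in electronic energy above the separated molecules at B3LYP-D3(BJ)/def2-SVP in the gas phase on path 2. Path 3 has a barrier of -7.9 kcal/mol in electronic energy above the separated molecules at B3LYP-D3(BJ)/def2-SVP in the gas phase on path 3, and path 1 has a barrier of -5.5 kcal/mol in electronic energy above the separated molecules at B3LYP-D3(BJ)/def2-SVP in the gas phase on path 1.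

The two ends of the dipole can also be compared by charge. In rising order of the charge on C2 at the transition state: path 3, -0.21 e, and path 4, -0.21 e, about the same; path 1, -0.17 e, and path 2, -0.17 e, about the same. For C8, path 4 shows a charge of -0.16 e on C8 at the transition state of path 4, and path 2 shows a charge of -0.19 e on C8 at the transition state of path 2. Path 3 shows a charge of -0.16 e on C8 at the transition state of path 3, and path 1 shows a charge of -0.17 e on C8 at the transition state of path 1.

In the calculation, in rising order of the reaction energy in electronic energy between the separate, relaxed molecules of the two sides at ωB97M-V/def2-TZVP//B3LYP-D3(BJ)/def2-SVP in the gas phase: path 1, -60.3 kcal/mol, and path 3, -60.2 kcal/mol, about the same; path 4, -57.7 kcal/mol, and path 2, -57.5 kcal/mol, about the same. Does the reaction energy go along with the barrier across these four paths? Among the four paths, in every pair that differs in both, the lower barrier in electronic energy above the separated molecules at ωB97M-V/def2-TZVP//B3LYP-D3(BJ)/def2-SVP in the gas phase goes with the lower reaction energy between the separate, relaxed molecules of the two sides.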